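`Cl/[CH:6]=[CH:2]/[CH:3]=[CH2:5].CNC(=O)[CH:9]=[CH2:8]`

Notes to self on what "the barrier" means for this cycloaddition. The bonds change in a ring of six atoms: C5, C3, C2 and C6 from the diene `C=C/C=C/Cl`, C8 and C9 from the alkene `C=CC(=O)NC`. With labels the whole step is `Cl/[CH:6]=[CH:2]/[CH:3]=[CH2:5].CNC(=O)[CH:9]=[CH2:8]>>CNC(=O)[C@H:9]1[C@H:6](Cl)[CH:2]=[CH:3][CH2:5][CH2:8]1`. Two bonds form: C5-C8 closes at the unsubstituted ends, and C6-C9 is the new bond between the carbon that bears chlorine and the carbon that bears the amide group. C3-C2 rises to a double bond. C5-C3, C2-C6 and C8-C9 each drop to a single bond. The diene reacts s-cis and the saddle point is the exo one. The product is `CNC(=O)[C@@H]1CCC=C[C@H]1Cl`.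

There is one saddle point, yet several numbers can be quoted for it. How high is it, in which kind of energy, and counted from where?

Convention before any number: barriers are counted from the separated molecules; unless something else is named they are given in electronic energy, in the gas phase, at ωB97M-V/def2-TZVP//B3LYP-D3(BJ)/def2-SVP. In that convention the calculation finds a barrier in electronic energy above the separated molecules at ωB97M-V/def2-TZVP//B3LYP-D3(BJ)/def2-SVP in the gas phase that comes to 15.5 kcal/mol.

Now the kinds of energy, one at a time. With the vibrational ground level included I get a barrier in electronic energy with zero-point energy above the separated molecules at ωB97M-V/def2-TZVP//B3LYP-D3(BJ)/def2-SVP in the gas phase that comes to 17.7 kcal/mol. Next comes a barrier in enthalpy above the separated molecules at ωB97M-V/def2-TZVP//B3LYP-D3(BJ)/def2-SVP in the gas phase that comes to 16.7 kcal/mol. The step to free energy is the one to watch, and the computed value is a barrier in free energy (harmonic, 1 atm) above the separated molecules at ωB97M-V/def2-TZVP//B3LYP-D3(BJ)/def2-SVP in the gas phase that comes to 31.1 kcal/mol. As a shift, going from electronic energy to free energy (harmonic, 1 atm) at B3LYP-D3(BJ)/def2-SVP in the gas phase raises the barrier, counted from the separated molecules, by 15.5 kcal/mol.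

What about the soft vibrations? Grimme's treatment places the entropy of every vibration between that of a harmonic oscillator and that of a free rotor, closer to the rotor the softer the vibration is, while zero-point energy and enthalpy stay harmonic. With it the same saddle point shows a barrier in free energy (low modes after Grimme, 1 atm) above the separated molecules at ωB97M-V/def2-TZVP//B3LYP-D3(BJ)/def2-SVP in the gas phase that comes to 31.6 kcal/mol. Changing the standard state as well leaves a barrier in free energy (low modes after Grimme, 1 M) above the separated molecules at ωB97M-V/def2-TZVP//B3LYP-D3(BJ)/def2-SVP in the gas phase that comes to 29.7 kcal/mol.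

Second question: where does the count start? The two partners form a complex, and that complex is a zero of its own. Counted from it, the optimised structures yield a barrier in electronic energy above the complex of the two partners at ωB97M-V/def2-TZVP//B3LYP-D3(BJ)/def2-SVP in the gas phase that comes to 19.7 kcal/mol. In free energy the same zero has a barrier in free energy (harmonic, 1 atm) above the complex of the two partners at ωB97M-V/def2-TZVP//B3LYP-D3(BJ)/def2-SVP in the gas phase that comes to 23.6 kcal/mol. How far apart do the two zeros lie at the level of the geometries? There, counted from the complex of the two partners the barrier in electronic energy at B3LYP-D3(BJ)/def2-SVP in the gas phase is 6.7 kcal/mol higher than counted from the separated molecules. Keep basis-set superposition in mind: with a double-zeta basis, partners that sit close use each other's basis functions, so the complex and the saddle point both come out a few kcal/mol too low relative to the separated molecules.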